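`O=C1CC[N+:7](=[CH2:4])[N-:2]1.CC(C)(C)[C:6]#[CH:9]>>CC(C)(C)[C:6]1=[CH:9][CH2:4][N:7]2CCC(=O)[N:2]21`

`O=C1CC[N+:7](=[CH2:4])[N-:2]1.C[Si](C)(C)[C:6]#[CH:9]>>C[Si](C)(C)[C:6]1=[CH:9][CH2:4][N:7]2CCC(=O)[N:2]21`

The pair shown is made of two reactions of a single class: each time, from left to right as drawn, a 1,3-dipolar cycloaddition of an azomethine imine to an alkyne.

The tert-butyl member and the trimethylsilyl member share one left-hand partner: a five-membered ring of a carbonyl carbon, two methylene carbons, N7 and N2. In this ring N2 carries a negative formal charge and N7 a positive one, and N7 holds an outer methylene end, C4, by a double bond. The other molecule on the left is in each case a terminal alkyne, with a hydrogen on C9 and the varied group on C6.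

On the right stands one molecule with a new five-membered ring of N2, N7, C4, C9 and C6; the old ring and the new one share N2 and N7. The right-hand side has two bonds that the left-hand side has not: C4-C9 and N2-C6. No bond is gone outright: C4-N7 drops to a single bond, C9-C6 is triple on the left and double on the right, and the formal charges on N2 and N7 are gone.

The one changed group is the one on C6: a tert-butyl group, joined through its quaternary carbon, in the tert-butyl member, and a trimethylsilyl group, joined through silicon, in the trimethylsilyl member. On both sides it stands directly on C6, an atom whose bonds change.

The structures of reactants and products were optimised once, at B3LYP-D3(BJ)/def2-SVP, and both levels use them; the four reaction energies are electronic energies, computed for the gas phase; both reaction energies are defined alike: the difference between the separate, relaxed molecules of the two sides, with the left-hand side subtracted; a difference of 1.0 kcal/mol or less is too close to call; above that, the lower reaction energy is the more negative or less positive one.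

At B3LYP/def2-SVP the tert-butyl member shows a reaction energy of -53.5 kcal/mol, the trimethylsilyl member one of -50.3 kcal/mol; the two differ by 3.2 kcal/mol, with the tert-butyl member the lower.

Taken at B3LYP-D3(BJ)/def2-SVP, the reaction energy is -62.5 kcal/mol in the tert-butyl member's case and -59.4 kcal/mol in the trimethylsilyl member's: the tert-butyl member is lower in reaction energy by 3.1 kcal/mol.

Subtracting the tert-butyl member's reaction energy from the trimethylsilyl member's gives the energy of a formal exchange: the trimethylsilyl member's reaction forwards, the tert-butyl member's backwards.

Between B3LYP/def2-SVP and B3LYP-D3(BJ)/def2-SVP the shifts in reaction energy are -9.0 kcal/mol for the tert-butyl member, -9.1 kcal/mol for the trimethylsilyl member: the difference goes from +3.2 kcal/mol to +3.1 kcal/mol, a change of 0.1 kcal/mol.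

The count for this class covers 263 pairs built from 257 reactions: by size, reaction energies shift by 7.6 kcal/mol in the median and differences change by 0.6 kcal/mol; eight in ten differences change by no more than 0.9 kcal/mol; a lower member can be named at B3LYP/def2-SVP in 214 pairs: at B3LYP-D3(BJ)/def2-SVP the same member is lower in 193, the other in none, and the call is too close in 21; this pair is one of the pairs counted for the class.

In the case of one more pair from this class, estimate the difference at B3LYP-D3(BJ)/def2-SVP by the one at B3LYP/def2-SVP; eight times out of ten the two lie within 0.9 kcal/mol; the ranking is kept in 193 of 214 ranked pairs; a difference changes by 0.6 kcal/mol in the median, a reaction energy on its own shifts by 7.6 kcal/mol: at least twice as much; the counts compare one setting with the other and give no verdict on either level.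

In this pair the difference changes by 0.1 kcal/mol, within the rule's 0.9 kcal/mol; and the tert-butyl member keeps the lower reaction energy from B3LYP/def2-SVP to B3LYP-D3(BJ)/def2-SVP.

How often such an estimate holds was counted on some computed cases of the class; for further cases it may hold less often.

With the geometries unchanged, a better level, ωB97M-V/def2-TZVP, gives reaction energies of -59.5 kcal/mol for the tert-butyl member and -55.2 kcal/mol for the trimethylsilyl member.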